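I start with what is drawn. The ylide `C/[N+:2]([CH2-:1])=[CH:3]/C#N` has a bare methylene end at C1, a methyl group on N2, and a cyano group on C3. The alkene `O=C(C(F)(F)F)[CH:5]=[CH2:6]` has an unsubstituted end at C6. C5 carries the ketone, and the ketone carries the trifluoromethyl group. The product `C[N:2]1[CH2:1][C@@H:5](C(=O)C(F)(F)F)[CH2:6][C@H:3]1C#N` is a five-membered ring. Two bonds form: C3-C6 forms and C1-C5 forms. The alkene bond C6-C5 drops to a single bond, and so does the ylide's N2-C3 bond. The saddle point is exo, with the enone s-cis.

What would one expect without a calculation? The forecaster reasoned that the cyano group should steady the ylide while C1 should stay nucleophilic. It thought that the trifluoromethyl ketone would pull density out of both alkene carbons. The forecaster judged that the partners should suit each other electronically, and it reasoned that the effects of the exo, s-cis shape would roughly cancel. So it expected a positive barrier somewhat under the middle of the usual range for ylide additions. For the reaction energy, the forecaster argued that trading two pi bonds for two sigma bonds should release plenty of energy. It expected the loss of the ylide's stabilisation to trim that release.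

Now I need energies, so I fix the convention: the level is ωB97M-V/def2-TZVP//B3LYP-D3(BJ)/def2-SVP in the gas phase and the energies are given in electronic energy, unless something else is named; a barrier is counted from the separated molecules. At the saddle point the calculation finds a barrier of -4.4 kcal/mol in electronic energy above the separated molecules at ωB97M-V/def2-TZVP//B3LYP-D3(BJ)/def2-SVP in the gas phase. The blind forecast of 11.0 kcal/mol for the barrier in electronic energy above the separated molecules at ωB97M-V/def2-TZVP//B3LYP-D3(BJ)/def2-SVP in the gas phase lies 15.4 kcal/mol over the calculated value. For the product side I get a -62.8 kcal/mol reaction energy in electronic energy between the separate, relaxed molecules of the two sides at ωB97M-V/def2-TZVP//B3LYP-D3(BJ)/def2-SVP in the gas phase. On that energy, the blind forecast of -43.0 kcal/mol for the reaction energy in electronic energy between the separate, relaxed molecules of the two sides at ωB97M-V/def2-TZVP//B3LYP-D3(BJ)/def2-SVP in the gas phase lies 19.8 kcal/mol over the calculated value.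

One saddle point, several correct numbers. I walk through the kinds of energy. Zero-point energy comes next, with a barrier of -2.6 kcal/mol in electronic energy with zero-point energy above the separated molecules at ωB97M-V/def2-TZVP//B3LYP-D3(BJ)/def2-SVP in the gas phase. Then the enthalpy, with a barrier of -3.3 kcal/mol in enthalpy above the separated molecules at ωB97M-V/def2-TZVP//B3LYP-D3(BJ)/def2-SVP in the gas phase. The free energy is the next stop, and here I find a barrier of 10.8 kcal/mol in free energy (harmonic, 1 atm) above the separated molecules at ωB97M-V/def2-TZVP//B3LYP-D3(BJ)/def2-SVP in the gas phase. Going from electronic energy to free energy (harmonic, 1 atm) at B3LYP-D3(BJ)/def2-SVP in the gas phase raises the barrier, counted from the separated molecules, by 15.2 kcal/mol. Treating the low modes differently, I arrive at a barrier of 11.3 kcal/mol in free energy (low modes after Grimme, 1 atm) above the separated molecules at ωB97M-V/def2-TZVP//B3LYP-D3(BJ)/def2-SVP in the gas phase. The standard state of a free energy for dissolved species is a fixed reference concentration of each species, in place of a fixed reference pressure of a gas. With that state I have a barrier of 8.9 kcal/mol in free energy (harmonic, 1 M) above the separated molecules at ωB97M-V/def2-TZVP//B3LYP-D3(BJ)/def2-SVP in the gas phase. Both changes at once leave a barrier of 9.4 kcal/mol in free energy (low modes after Grimme, 1 M) above the separated molecules at ωB97M-V/def2-TZVP//B3LYP-D3(BJ)/def2-SVP in the gas phase.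

Now I keep the geometries and swap the level. On the geometries optimised at B3LYP-D3(BJ)/def2-SVP, the saddle point's and those of the minima on both sides, the barrier in electronic energy above the separated molecules in the gas phase comes to -8.5 kcal/mol at B3LYP-D3(BJ)/def2-SVP, -0.1 kcal/mol at B3LYP/6-31G(d), -5.0 kcal/mol at B3LYP-D3(BJ)/def2-TZVP, -6.0 kcal/mol at ωB97X-D/def2-SVP and -4.4 kcal/mol at ωB97M-V/def2-TZVP. I take the shifts one by one. Set against B3LYP-D3(BJ)/def2-SVP, B3LYP/6-31G(d)//B3LYP-D3(BJ)/def2-SVP raises the barrier, counted from the separated molecules, by 8.4 kcal/mol, both in electronic energy in the gas phase. Set against B3LYP-D3(BJ)/def2-SVP, B3LYP-D3(BJ)/def2-TZVP//B3LYP-D3(BJ)/def2-SVP raises the barrier, counted from the separated molecules, by 3.6 kcal/mol, both in electronic energy in the gas phase. Set against B3LYP-D3(BJ)/def2-SVP, ωB97X-D/def2-SVP//B3LYP-D3(BJ)/def2-SVP raises the barrier, counted from the separated molecules, by 2.5 kcal/mol, both in electronic energy in the gas phase.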